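`[CH:6]#[N+:1][NH-:5].Fc1ccc([C:4]#[CH:9])cc1`

Take the bonds that have to be made, C6-C4 and N5-C9, and the triple bonds that have to be given up, C6-N1 and C4-C9, and read them off the reaction as drawn: `[CH:6]#[N+:1][NH-:5].Fc1ccc([C:4]#[CH:9])cc1>>Fc1ccc(-[c:4]2[cH:6][n:1][nH:5][cH:9]2)cc1`. As drawn, from left to right, this step is a 1,3-dipolar cycloaddition of a nitrile imine to an alkyne.

What is the molecule on the left? It is a chain of three heavy atoms. C6 stands at one end, bears one hydrogen and is joined to N1 by a triple bond. N1 stands in the middle, bears no hydrogen and carries the formal positive charge. N5 stands at the other end, is joined to N1 by a single bond, bears one hydrogen and carries the formal negative charge. You can count the two formal charges off at once: the molecule as a whole is neutral.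

And its partner? Here you have a benzene ring with a fluorine atom on one carbon and the alkyne unit on the carbon opposite. C4 is the alkyne carbon bonded to that ring, and it bears no hydrogen. C9 is the terminal alkyne carbon, and it bears one hydrogen. A triple bond joins C4 and C9.

How do the ends pair up? C6 forms a new bond to C4, the carbon that carries the benzene ring. N5 forms a new bond to C9, the terminal carbon. And the two triple bonds? C6-N1 and C4-C9 are triple on the left and ring bonds on the right. No bond is lost outright.

What is new on the right? The two new bonds close a five-membered ring of C4, C6, N1, N5 and C9, and the formal charges are gone. In that ring, C4 bears the fluorinated benzene ring, and C6, N5 and C9 each bear one hydrogen.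

B3LYP-D3(BJ)/def2-SVP for energies, geometries and harmonic frequencies alike, ideal gases at 298.15 K and 1 atm each; in this class two molecules meet at the saddle point, and barriers count from the separated molecules. A Gibbs free energy of activation adds to the electronic barrier the changes in zero-point energy, thermal enthalpy and, times minus the temperature, entropy. A correction of +11.6 kcal/mol leads from 7.4 kcal/mol in electronic energy to 19.0 kcal/mol in free energy. The entropy term alone comes to +11.1 kcal/mol: at the saddle point two molecules move as one unit, and free motion has turned into vibration. 108 reactions counted for the class: a median correction of +12.3 kcal/mol, four in five between +11.3 kcal/mol and +13.9 kcal/mol; here it lies inside that range. What to try on a further reaction of the class: add 12.3 kcal/mol, allow a margin of 1.6 kcal/mol; at least four cases in five stayed inside that. Here: 7.4 kcal/mol plus 12.3 kcal/mol makes 19.7 kcal/mol, against 19.0 kcal/mol computed: 0.7 kcal/mol apart, inside the margin.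

How often such an estimate holds was counted on some computed cases of the class; for further cases it may hold less often.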